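`C[C:3]1(C)[O:2][CH:4]=[C:1]1c1ccc(Br)cc1>>C[C:3](C)=[C:1](c1ccc(Br)cc1)[CH:4]=[O:2]`

`CCC(=O)[C:1]1=[CH:4][O:2][C:3]1(C)C>>CCC(=O)[C:1]([CH:4]=[O:2])=[C:3](C)C`

The two reactions drawn here belong to one class: read from left to right, each is a four-electron ring opening of a 2H-oxete.

Both reactants contain the same four-membered ring of three carbon atoms and one oxygen atom, with one carbon-carbon double bond inside it. In each, O2 links C3 and C4, C4 carries one hydrogen and is double-bonded to C1, and C3 carries two methyl groups and is singly bonded to C1. The bond changes are also shared by both reactions. O2-C3 breaks, which opens the ring into a chain. O2-C4 rises to a double bond, C1-C3 rises to a double bond, and C4-C1 drops to a single bond. The one group that is changed stands on C1, the ring atom directly bonded to C3. The 4-bromophenyl member has there a benzene ring attached through the carbon para to bromine; the propanoyl member has a three-carbon acyl group attached through its carbonyl carbon. Each product is an open-chain aldehyde in which C4 and O2 form the aldehyde group on C1, and C1 is double-bonded to C3, which still carries its two methyl groups. The product of the propanoyl member also contains a ketone carbonyl on C1; the product of the 4-bromophenyl member has the aryl ring there.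

Both members' barriers are counted from the reactant at its lowest located minimum; each structure is the one optimised at B3LYP-D3(BJ)/def2-SVP, whatever the level of its energy; the numbers compared are electronic energies in the gas phase; no lower barrier is named where the two lie within 1.0 kcal/mol. The barriers at M06-2X/def2-TZVP are 30.6 kcal/mol for the 4-bromophenyl member and 26.1 kcal/mol for the propanoyl member: the propanoyl member has the lower one, by 4.5 kcal/mol. At ωB97M-V/def2-TZVP the barrier is 28.1 kcal/mol for the 4-bromophenyl member and 23.5 kcal/mol for the propanoyl member: the propanoyl member has the lower one, by 4.6 kcal/mol. The change from M06-2X/def2-TZVP to ωB97M-V/def2-TZVP moves the 4-bromophenyl member's barrier by -2.5 kcal/mol and the propanoyl member's by -2.6 kcal/mol: the gap (the propanoyl member's barrier less the 4-bromophenyl member's) goes from -4.5 kcal/mol to -4.6 kcal/mol and so moves by 0.1 kcal/mol. Over 368 counted pairs, made of 264 reactions of this class, barriers move by 2.6 kcal/mol in the median, gaps by 0.2 kcal/mol, each taken without its sign; in eight of ten pairs the gap moves by 0.4 kcal/mol at most; 296 of the pairs have a gap that is called at M06-2X/def2-TZVP: at ωB97M-V/def2-TZVP the order is kept in 288 of these, turned round in none and too close to call in 8; this pair is among those counted. When a further pair of the class is taken up, the gap at ωB97M-V/def2-TZVP is estimated as the gap at M06-2X/def2-TZVP, plus or minus 0.4 kcal/mol in eight cases of ten; against a gap's 0.2 kcal/mol, a barrier's own median move is 2.6 kcal/mol: twice as much or more; what is counted is how the change of level carries through a pair, not the error of either level. This pair's own move of the gap, 0.1 kcal/mol, lies within the 0.4 kcal/mol of eight in ten; and the order stands: the lower barrier is the propanoyl member's at M06-2X/def2-TZVP and at ωB97M-V/def2-TZVP.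

How often such an estimate holds was counted on some computed cases of the class; for further cases it may hold less often.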